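How much does the barrier of this step differ from one level of theory to another?

Look at the drawing before any energy: `CCC[C:12]1=[CH:13][CH:7]=[C:1](C)[CH2:11][CH2:3]1.[CH:8]#[CH:4]>>CCC[c:12]1[cH:13][cH:7][c:1](C)[cH:11][cH:3]1.[CH2:8]=[CH2:4]`. On the left stands a six-membered carbon ring with a propyl group on C12 and a methyl group on C1. C3 is the ring neighbour of C12, C11 is the ring neighbour of C1, and C3 and C11 are bonded to each other. H11 sits on C11 and H3 on C3. The partner is the alkyne with carbons C8 and C4, and on the right the former H11 stands on C8 and the former H3 on C4. Two bonds break, H11-C11 and C3-H3, and two form, H11-C8 and H3-C4.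

The step drawn here, read from left to right, is a transfer of two hydrogens from a cyclohexadiene to an alkyne, drawn as one step.

The saddle point and the minima on both sides were optimised at B3LYP-D3(BJ)/def2-SVP, and every other level here is a single point on those structures. How high is the barrier at each level? How high is it at the geometry's own level, and how far from that value does each single point lie?

The setting, unless another is named: electronic energy, B3LYP-D3(BJ)/def2-SVP, the gas phase, with a barrier measured from the separated molecules. The geometry's own level shows a 23.0 kcal/mol barrier above the separated molecules, in electronic energy at B3LYP-D3(BJ)/def2-SVP in the gas phase. Take the single points by name, one name after another, one basis set after another. The first of them brings a 27.7 kcal/mol barrier above the separated molecules, in electronic energy at B3LYP/def2-SVP//B3LYP-D3(BJ)/def2-SVP in the gas phase. Its neighbour with the other basis set stands at a 29.5 kcal/mol barrier above the separated molecules, in electronic energy at B3LYP/6-31G(d)//B3LYP-D3(BJ)/def2-SVP in the gas phase. The next name in the row comes with two basis sets. Its first entry is a 20.2 kcal/mol barrier above the separated molecules, in electronic energy at PBE0-D3(BJ)/def2-SVP//B3LYP-D3(BJ)/def2-SVP in the gas phase, and its second entry is a 23.0 kcal/mol barrier above the separated molecules, in electronic energy at PBE0-D3(BJ)/def2-TZVP//B3LYP-D3(BJ)/def2-SVP in the gas phase. The row closes with a 33.5 kcal/mol barrier above the separated molecules, in electronic energy at M06-2X/def2-TZVP//B3LYP-D3(BJ)/def2-SVP in the gas phase.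

Now the two sides of the drawing, taken as separate molecules. The geometry's own level shows a reaction energy of -52.7 kcal/mol between the separate, relaxed molecules of the two sides, in electronic energy at B3LYP-D3(BJ)/def2-SVP in the gas phase. The first single point brings a reaction energy of -53.3 kcal/mol between the separate, relaxed molecules of the two sides, in electronic energy at B3LYP/def2-SVP//B3LYP-D3(BJ)/def2-SVP in the gas phase. Its neighbour stands at a reaction energy of -54.5 kcal/mol between the separate, relaxed molecules of the two sides, in electronic energy at B3LYP/6-31G(d)//B3LYP-D3(BJ)/def2-SVP in the gas phase. The next name in the row has a reaction energy of -52.9 kcal/mol between the separate, relaxed molecules of the two sides, in electronic energy at PBE0-D3(BJ)/def2-SVP//B3LYP-D3(BJ)/def2-SVP in the gas phase. Its second basis set brings a reaction energy of -51.7 kcal/mol between the separate, relaxed molecules of the two sides, in electronic energy at PBE0-D3(BJ)/def2-TZVP//B3LYP-D3(BJ)/def2-SVP in the gas phase. The row closes with a reaction energy of -47.4 kcal/mol between the separate, relaxed molecules of the two sides, in electronic energy at M06-2X/def2-TZVP//B3LYP-D3(BJ)/def2-SVP in the gas phase.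

Back to the barrier, and to the distance of each single point from the geometry's own level, in the same order. For the first single point, with B3LYP-D3(BJ)/def2-SVP as the reference, B3LYP/def2-SVP//B3LYP-D3(BJ)/def2-SVP gives a barrier, counted from the separated molecules, that is 4.7 kcal/mol higher, in electronic energy in the gas phase. For its neighbour, with B3LYP-D3(BJ)/def2-SVP as the reference, B3LYP/6-31G(d)//B3LYP-D3(BJ)/def2-SVP gives a barrier, counted from the separated molecules, that is 6.5 kcal/mol higher, in electronic energy in the gas phase. At the next name in the row, with B3LYP-D3(BJ)/def2-SVP as the reference, PBE0-D3(BJ)/def2-SVP//B3LYP-D3(BJ)/def2-SVP gives a barrier, counted from the separated molecules, that is 2.8 kcal/mol lower, in electronic energy in the gas phase. With its second basis set, from B3LYP-D3(BJ)/def2-SVP to PBE0-D3(BJ)/def2-TZVP//B3LYP-D3(BJ)/def2-SVP the barrier, counted from the separated molecules, moves by 0.0 kcal/mol: the two values count as about the same; both barriers are in electronic energy in the gas phase. For the close of the row, with B3LYP-D3(BJ)/def2-SVP as the reference, M06-2X/def2-TZVP//B3LYP-D3(BJ)/def2-SVP gives a barrier, counted from the separated molecules, that is 10.5 kcal/mol higher, in electronic energy in the gas phase.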